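The groups at the reacting atoms can be read straight off the reaction as drawn: `Fc1c(F)c(F)c([C:6]#[N+:7][S-:5])c(F)c1F.C[C:3]#[C:4]C(F)(F)F>>C[c:3]1[s:5][n:7][c:6](-c2c(F)c(F)c(F)c(F)c2F)[c:4]1C(F)(F)F`. In the first molecule, `Fc1c(F)c(F)c([C:6]#[N+:7][S-:5])c(F)c1F`, C6 carries a pentafluorophenyl group, and both ring positions next to the ring carbon bonded to C6 bear fluorine. C6 is triply bonded to N7, and N7 is bonded to S5. The formal charges as drawn are plus on N7 and minus on S5, and S5 carries no further group. In the second molecule, `C[C:3]#[C:4]C(F)(F)F`, C3 and C4 are joined by a triple bond. C3 carries a methyl group and C4 carries a trifluoromethyl group, so the two carbons of the triple bond bear different groups. The step drawn here, read from left to right, is a 1,3-dipolar cycloaddition of a nitrile sulfide to an alkyne. Two bonds form, both between the two molecules. C6-C4 joins the carbon bearing the pentafluorophenyl group to the carbon bearing the trifluoromethyl group. S5-C3 joins the sulfur to the carbon bearing the methyl group. Each new bond links an end of one molecule to an end of the other, so a ring closes from two chains: the three atoms C6, N7 and S5, and the two atoms C3 and C4. N7 receives no new bond partner and stays bonded to S5. On the left C6-N7 and C4-C3 are each drawn as a triple bond, and on the right each is a bond of the ring. The product, `C[c:3]1[s:5][n:7][c:6](-c2c(F)c(F)c(F)c(F)c2F)[c:4]1C(F)(F)F`, is an isothiazole: a five-membered ring of one sulfur, one nitrogen and three carbons. Going round this ring, the sequence is C3, S5, N7, C6, C4, and back to C3. The methyl group stays on C3, next to S5. The pentafluorophenyl group stays on C6, next to N7. The trifluoromethyl group stays on C4, between the two other substituted carbons. Every carbon of the new ring carries a substituent. The pentafluorophenyl ring with its five fluorines passes unchanged to the product, as do the three fluorines of the trifluoromethyl group. A bond's progress is the share made of its change in Wiberg bond order from end to end of the path; the energies, electronic, in the gas phase, at B3LYP-D3(BJ)/def2-SVP, count from the complex of the two partners. The step has a barrier of 15.2 kcal/mol and a reaction energy of -70.1 kcal/mol. At the saddle point C6-C4 measures 2.36 Å (bond order 0.20) and S5-C3 measures 2.69 Å (bond order 0.23). 18%: so far, on the mean, the two forming bonds have come at the saddle point; over 205 steps of the class, computed alike, the median is 18%, and the middle eight tenths run from 16% to 20%: this step lies inside that span. These steps split at their median reaction energy, -75.4 kcal/mol: the more downhill half has its saddle points at a median of 17%, the other half at 19%: in this class the bonds have come less far at the saddle points of the more downhill steps; this step is of the less downhill half. Beside two other classes computed alike, from the most downhill on, each with its median reaction energy and the median of how far the bonds have come at its saddle points: this step's class, 205 steps: -75.4 kcal/mol, 18%; a Wolff rearrangement, 90 steps: -23.2 kcal/mol, 40%; an azide-tetrazole ring closure, 382 steps: +0.9 kcal/mol, 36%. In this step's class the bonds have come within 2 points of the class's median in eight of ten or more of the steps: so much to allow for on a next step of the class; less far the more downhill that next step is. B3LYP-D3(BJ)/def2-SVP puts this step's reaction energy too high: on the same geometries ωB97M-V/def2-TZVP gives -82.2 kcal/mol. At ωB97M-V/def2-TZVP the median reaction energy for this step's class would be about -83 kcal/mol in place of -75.4 kcal/mol. At ωB97M-V/def2-TZVP the median reaction energy for the Wolff rearrangement would be about -33 kcal/mol in place of -23.2 kcal/mol. At ωB97M-V/def2-TZVP the median reaction energy for the azide-tetrazole ring closure would be about -5 kcal/mol in place of +0.9 kcal/mol, so over half of the steps counted for it are downhill, not uphill.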